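`N#Cc1ccc([C@](C2CCC2)(C(F)(F)F)[OH:7])cc1C(F)(F)F.CC(C)[C:6](=O)[n+:8]1ccc(N2CCCC2)cc1.CC(C)C(=O)[O-:1]`

At the transition state of the step below, which oxygen holds H7, O7 or O1?

The reaction as drawn is `N#Cc1ccc([C@](C2CCC2)(C(F)(F)F)[OH:7])cc1C(F)(F)F.CC(C)[C:6](=O)[n+:8]1ccc(N2CCCC2)cc1.CC(C)C(=O)[O-:1]>>CC(C)[C:6](=O)[O:7][C@@](c1ccc(C#N)c(C(F)(F)F)c1)(C1CCC1)C(F)(F)F.CC(C)C(=O)[OH:1].c1c[n:8]ccc1N1CCCC1`.

What happens here is an acyl transfer from an acyl pyridinium ion to an alcohol, with a carboxylate taking the proton.

The answer starts from the atoms that react. In the substrate, O7 carries H7. The carbon that bears O7 also carries a cyclobutyl group, a trifluoromethyl group and an aryl ring, and that ring bears a cyano group and a second trifluoromethyl group. In the isobutyryl pyrrolidinopyridinium, C6 is the carbonyl carbon of the isobutyryl group and is bonded to N8, the positively charged ring nitrogen. The pyrrolidine ring stands on the carbon para to N8. O1 is the oxygen that bears the negative formal charge of the isobutyrate.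

Comparing the two sides of the equation gives the changes. O7-C6 forms and H7-O1 forms, while C6-N8 breaks and O7-H7 breaks. In the products, O7 is the ester oxygen, O1 belongs to isobutyric acid, and N8 is a neutral ring nitrogen.

How long are these bonds at the transition state? The optimised structure shows an O7-C6 length of 1.98 Å and H7-O1 at 1.03 Å and C6-N8 at 1.53 Å and O7-H7 at 1.52 Å in the transition state. In the reactants, the breaking bonds appear as C6-N8 at 1.48 Å at the path's reactant end and O7-H7 at 1.04 Å at the start of the path. In the products, the new bonds appear as O7-C6 at 1.37 Å in the path's last minimum and H7-O1 at 0.98 Å in the path's last minimum.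

Lengths alone leave the sharing of H7 open, and the bond orders address it. GFN2-xTB yielded the Wiberg bond orders. How strongly is H7 bound to each oxygen? The calculation yields an H7-O1 bond order of 0.70 in the transition state and an O7-H7 bond order of 0.13. And what of the carbonyl carbon? Around C6 the structure shows an O7-C6 bond order of 0.32 and a C6-N8 bond order of 0.83.

Two questions remain: how high does the barrier lie, and what is the energy balance of the step? For the energies, the scale is gas-phase electronic energy, from the path's first minimum; in that minimum the molecules lie together as a single complex.

The neural network potential OrbMol v2 supplied both energies and geometries. The potential was fitted to ωB97M-V/def2-TZVPD. Electronic energies were corrected by a small network taught on similar steps at the potential's target DFT level.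

The step comes out with a barrier of 5.4 kcal/mol. Its balance is an energy of reaction of -8.7 kcal/mol, from the first minimum to the last, with the products together as one complex. One arrangement and conformer of the partners was followed, and a lower one may exist. Electronic energies include no zero-point energy, while a hydrogen moves in this step. The path ends with the pyridine off the carbon, and a shallow adduct in between cannot be ruled out at the reference level.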